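We begin at the reactant end of the path, with an open chain of five carbons on the board and every bond as drawn on the left of this arrow: `Cl[C+]([CH:7]=[CH2:2])[C:3](Cl)=[CH2:4]>>ClC1=[C:3](Cl)[CH2:4][CH2:2][CH+:7]1`. As drawn, from left to right, this step is a 4 pi electrocyclic ring closure of a pentadienyl cation.

Let us read the left side slowly. The formal positive charge sits on the middle carbon of the chain, which also carries a chlorine. One arm runs from that carbon to C7, which bears one hydrogen and is doubly bonded to the methylene end C2. The other arm runs to C3, which bears the second chlorine and is doubly bonded to the methylene end C4. So C2 and C4 are the two ends of the chain, with three carbons between them along the bonds.

Now the right side. The product is a five-membered ring. C2 and C4 are joined there by a new bond, so C2-C4 forms and the chain closes. C2-C7 drops to a single bond, and C3-C4 drops to a single bond. The ring keeps both chlorines, each on its own carbon, and those two carbons share a double bond. The formal positive charge stands on C7 in the drawing. One new bond appears, and two double bonds of the chain become single.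

We fix our terms here. Throughout, unless something else is named, an energy here is an electronic energy at B3LYP-D3(BJ)/def2-SVP in the gas phase, and a barrier is counted from the minimum at the reactant end of the path. Likewise, by bond order is meant the Wiberg bond order in the IAO basis.

Our eyes go to the two methylene ends, C2 and C4. 3% into the stretch of the path in which the bonds change, the electronic energy at B3LYP-D3(BJ)/def2-SVP in the gas phase stands at 2.8 kcal/mol above the minimum at the reactant end of the path; C2-C4 is 2.72 Å long (bond order 0.12).

Where does the transition state lie? The transition state lies at 40% of the stretch of the path in which the bonds change.

How high is the climb to it? The climb comes out as a barrier of 7.2 kcal/mol in electronic energy above the minimum at the reactant end of the path at B3LYP-D3(BJ)/def2-SVP in the gas phase. Beside it we write a barrier of 6.5 kcal/mol in electronic energy above the minimum at the reactant end of the path at ωB97M-V/def2-TZVP//B3LYP-D3(BJ)/def2-SVP in the gas phase.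

How far has the bond change come at that saddle point? Judged by how far the bond change has come at the transition state, 29% (under 40% early, over 60% late), the transition state is early; the per cent of the stretch says where it lies on the way, which is another measure.

Where does C2-C4 reach half of its change? C2-C4 reaches half of its change at 56% of the stretch of the path in which the bonds change.

We note the shape of the path. Along the path the bonds change in one stage.

Beyond the barrier we return to the bond C2-C4. 98% into the stretch of the path in which the bonds change, the electronic energy at B3LYP-D3(BJ)/def2-SVP in the gas phase stands at 19.2 kcal/mol below the minimum at the reactant end of the path; C2-C4 is 1.59 Å long (bond order 0.94).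

At 98% of that stretch the path is not yet at its end: the energy there lies 7.5 kcal/mol above the minimum at the product end of the path. The calculation gives a reaction energy of -26.7 kcal/mol in electronic energy between the minima at the two ends of the path at B3LYP-D3(BJ)/def2-SVP in the gas phase.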